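In `c1cc([C:7]#[N+:3][CH-:5][C:9](C2CC2)=[O:8])ccn1>>c1cc(-[c:7]2[o:8][c:9](C3CC3)[cH:5][n:3]2)ccn1`, how far has O8 travelled toward C7 when the saddle point is reached, and what does the passage cost?

The step drawn here, read from left to right, is a ring closure of a C-acyl nitrile ylide to an oxazole.

The open chain runs from C7 through N3 and C5 to C9, which holds the carbonyl oxygen O8 and a cyclopropyl group. C7 carries the pyridine ring. N3 bears the formal plus charge and C5 the formal minus charge. One bond forms, C7-O8, and none breaks; this new bond joins the two ends of the chain. The product is a five-membered ring. The remaining changes are changes of bond type: C7-N3 goes from triple to double, C5-C9 rises to a double bond, and C9-O8 drops to a single bond.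

So three questions stand open. How long is the new bond at the saddle point? How far have the bond orders moved there? Does charge shift at C7 and O8 on the way?

The optimised saddle point has a single imaginary frequency of 112i cm-1 and C7-O8 at 2.51 Å at the transition state; the product has C7-O8 at 1.37 Å at the product end of the path. The bond orders are of Wiberg's kind, in the IAO basis and the charges are IAO charges, at B3LYP-D3(BJ)/def2-SVP. C7-O8 has made 10% of its change in bond order at the transition state. The new link appears as C7-O8 with a bond order of 0.15. Along the chain the structure holds C5-C9 with a bond order of 1.19, C7-N3 with a bond order of 2.19 and C9-O8 with a bond order of 1.60.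

At the two ends of the new bond, the reactant has C7 with a charge of 0.16 e at the reactant end of the path and O8 with a charge of -0.50 e. The saddle point has C7 with a charge of 0.20 e at the transition state and O8 with a charge of -0.50 e.

The saddle point is early.

For the cost of the passage, the setting, unless another is named: electronic energy, ωB97M-V/def2-TZVP//B3LYP-D3(BJ)/def2-SVP, the gas phase, with a barrier measured from the minimum at the reactant end of the path. The calculation places the saddle point at a barrier of 0.6 kcal/mol at ωB97M-V/def2-TZVP//B3LYP-D3(BJ)/def2-SVP in the gas phase, in electronic energy, above the minimum at the reactant end of the path. The step ends with a reaction energy of -47.2 kcal/mol at ωB97M-V/def2-TZVP//B3LYP-D3(BJ)/def2-SVP in the gas phase, in electronic energy, between the minima at the two ends of the path.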